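`C[Si](C)(C)[N:1]=[N+:9]=[N-:7].N#C[C:3]#[CH:4]`

Start with the ring of atoms in which the bonds change, and trace it with me: N1, N9, N7, C4, C3, and round again to N1. At the saddle point these reacting atoms form a ring of five atoms. Where do they come from? Three of them belong to the azide `C[Si](C)(C)[N:1]=[N+:9]=[N-:7]`, in which N1 carries the trimethylsilyl group, N9 is the middle nitrogen and N7 is the end of the chain. The other two belong to the alkyne `N#C[C:3]#[CH:4]`, in which C3 bears the cyano group and C4 bears a hydrogen.

What has to happen on the way to `C[Si](C)(C)[n:1]1[n:9][n:7][cH:4][c:3]1C#N`? N1-C3 forms, and N7-C4 forms. You can read the placement off the product as drawn: the silyl group on N1 and the cyano group on C3 stand on neighbouring ring atoms.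

Now to the energies, and you need a convention at this point: barriers are counted from the separated molecules; unless something else is named they are given in electronic energy, in the gas phase, at B3LYP-D3(BJ)/def2-SVP. That level is also the one at which the saddle point and the minima on both sides were optimised; every other level is a single point on those geometries. So here are your questions. How high is the barrier at each level? How does the reaction energy come out at each? And which way does each change of level move the barrier?

The barriers come out like this: with the saddle point and the minima on both sides kept as optimised at B3LYP-D3(BJ)/def2-SVP, the barrier in electronic energy above the separated molecules in the gas phase comes to 12.2 kcal/mol at B3LYP-D3(BJ)/def2-SVP, 19.1 kcal/mol at B3LYP/def2-SVP and 11.6 kcal/mol at PBE0-D3(BJ)/def2-SVP.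

Turn next to the reaction energies. At the geometry's own level you find a reaction energy in electronic energy between the separate, relaxed molecules of the two sides at B3LYP-D3(BJ)/def2-SVP in the gas phase that comes to -68.0 kcal/mol. Next comes a reaction energy in electronic energy between the separate, relaxed molecules of the two sides at B3LYP/def2-SVP//B3LYP-D3(BJ)/def2-SVP in the gas phase that comes to -60.8 kcal/mol. The remaining level gives a reaction energy in electronic energy between the separate, relaxed molecules of the two sides at PBE0-D3(BJ)/def2-SVP//B3LYP-D3(BJ)/def2-SVP in the gas phase that comes to -77.1 kcal/mol.

That leaves the shifts, in the same order of levels. As for the barrier, in electronic energy in the gas phase, the change from B3LYP-D3(BJ)/def2-SVP to B3LYP/def2-SVP//B3LYP-D3(BJ)/def2-SVP raises the barrier, counted from the separated molecules, by 6.9 kcal/mol. And for the remaining level, in electronic energy in the gas phase, the change from B3LYP-D3(BJ)/def2-SVP to PBE0-D3(BJ)/def2-SVP//B3LYP-D3(BJ)/def2-SVP moves the barrier, counted from the separated molecules, by 0.6 kcal/mol, which counts as about the same.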